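When someone quotes "the barrier" for this hydrogen shift, which number do they mean?

Let's start from the drawing: `C[N+:1](=[CH2:4])[CH-:5]/[CH:9]=[C:2](/c1cccc(Cl)c1)[CH3:8]>>C[N:1]([CH3:4])/[CH:5]=[CH:9]\[C:2](c1cccc(Cl)c1)=[CH2:8]`. N1 bears a methyl group and the positive charge, and it is drawn with a double bond to the methylene carbon C4. Its other neighbour, C5, carries the negative charge and is joined to C9. C9 is drawn with a double bond to C2, and C2 bears a chlorophenyl ring and the methyl carbon C8. H8 sits on C8.

As drawn, from left to right, this step is a [1,6] shift of hydrogen from a methyl group, cis to the dipole on the far carbon of the vinyl group, to the methylene end of a vinyl azomethine ylide, giving an N-methyl-1-aminodiene. The H8-C8 bond breaks and the H8-C4 bond forms. N1-C4 and C2-C9 each drop to a single bond, while C8-C2 and C9-C5 each rise to a double bond.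

So, how high is the saddle point of this transfer? Does its number move with the kind of energy? And from which point is it counted?

We need one convention to begin with: unless something else is named, barriers are counted from the reactant at its lowest located minimum and given in electronic energy, in the gas phase, at ωB97M-V/def2-TZVP//B3LYP-D3(BJ)/def2-SVP. On that footing, the transfer of H8 faces a barrier of 7.6 kcal/mol at ωB97M-V/def2-TZVP//B3LYP-D3(BJ)/def2-SVP in the gas phase, in electronic energy, above the reactant at its lowest located minimum.

Now we walk through the kinds of energy, and zero-point energy comes next, with a barrier of 5.9 kcal/mol at ωB97M-V/def2-TZVP//B3LYP-D3(BJ)/def2-SVP in the gas phase, in electronic energy with zero-point energy, above the reactant at its lowest located minimum. Going from electronic energy to electronic energy with zero-point energy at B3LYP-D3(BJ)/def2-SVP in the gas phase lowers the barrier, counted from the reactant at its lowest located minimum, by 1.7 kcal/mol.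

Enthalpy is the following kind, and here the calculation has a barrier of 4.9 kcal/mol at ωB97M-V/def2-TZVP//B3LYP-D3(BJ)/def2-SVP in the gas phase, in enthalpy, above the reactant at its lowest located minimum. Going from electronic energy to enthalpy at B3LYP-D3(BJ)/def2-SVP in the gas phase lowers the barrier, counted from the reactant at its lowest located minimum, by 2.7 kcal/mol.

Then we reach free energy, where the harmonic treatment yields a barrier of 7.6 kcal/mol at ωB97M-V/def2-TZVP//B3LYP-D3(BJ)/def2-SVP in the gas phase, in free energy (harmonic, 1 atm), above the reactant at its lowest located minimum. Going from electronic energy to free energy (harmonic, 1 atm) at B3LYP-D3(BJ)/def2-SVP in the gas phase moves the barrier, counted from the reactant at its lowest located minimum, by 0.0 kcal/mol: the two values count as about the same.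

Treating the low modes after Grimme, the same saddle point has a barrier of 7.0 kcal/mol at ωB97M-V/def2-TZVP//B3LYP-D3(BJ)/def2-SVP in the gas phase, in free energy (low modes after Grimme, 1 atm), above the reactant at its lowest located minimum. Going from electronic energy to free energy (low modes after Grimme, 1 atm) at B3LYP-D3(BJ)/def2-SVP in the gas phase moves the barrier, counted from the reactant at its lowest located minimum, by 0.6 kcal/mol: the two values count as about the same.

One term remains. A standard state is the agreed reference concentration at which the free energy of a dissolved species is quoted. With that reference, the harmonic treatment yields a barrier of 7.6 kcal/mol at ωB97M-V/def2-TZVP//B3LYP-D3(BJ)/def2-SVP in the gas phase, in free energy (harmonic, 1 M), above the reactant at its lowest located minimum. The Grimme treatment of the low modes comes to a barrier of 7.0 kcal/mol at ωB97M-V/def2-TZVP//B3LYP-D3(BJ)/def2-SVP in the gas phase, in free energy (low modes after Grimme, 1 M), above the reactant at its lowest located minimum.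

From where else can we count? The minimum at the reactant end of the path is a starting point of its own, and the calculation finds a barrier of 5.2 kcal/mol at ωB97M-V/def2-TZVP//B3LYP-D3(BJ)/def2-SVP in the gas phase, in electronic energy, above the minimum at the reactant end of the path.

Where does the step lead? The step has a -20.2 kcal/mol reaction energy at B3LYP-D3(BJ)/def2-SVP in the gas phase, in electronic energy, between the minima at the two ends of the path. The path shows a -25.5 kcal/mol reaction energy at ωB97M-V/def2-TZVP//B3LYP-D3(BJ)/def2-SVP in the gas phase, in electronic energy, between the minima at the two ends of the path.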